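`C/[N:6]=[N+:4](\C)[N-:2]C(=O)C(F)(F)F.c1coc([C:5]#[CH:7])c1`

The ring of five atoms in which the bonds change is made up of N2, N4 and N6 of one molecule and C5 and C7 of the other: `C/[N:6]=[N+:4](\C)[N-:2]C(=O)C(F)(F)F.c1coc([C:5]#[CH:7])c1>>C[N:6]1[N:4](C)[N:2](C(=O)C(F)(F)F)[CH:7]=[C:5]1c1ccco1`. The nitrogen-bearing molecule is an open chain of three nitrogen atoms with formal charges drawn on two of them: N4 carries the positive charge and N2 the negative one. N6 is the end of the chain that bears a methyl group, and a double bond joins it to N4. N4, the middle atom, bears a second methyl group. N2, at the other end, bears a trifluoroacetyl group, a carbonyl carbon with a trifluoromethyl group on it. The other molecule is a furan with a terminal alkyne on the ring carbon next to the oxygen. C5 is the alkyne carbon joined to the furan ring, and C7 is the terminal carbon, which bears the one hydrogen of the alkyne. Two bonds form and none breaks: N6-C5 closes one side of the ring and N2-C7 closes the other. N6-N4 drops to a single bond, and C5-C7 goes from a triple to a double bond. The product is a neutral five-membered ring of three nitrogen atoms and two carbon atoms, with C5 and C7 joined by its double bond.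

The numbers of 46 reactions of our own computing, each, as drawn, a 1,3-dipolar cycloaddition of an azimine to an alkyne, stand together on a card (a summary in numbers, counted over reactions of one class) of this reaction's class; these reactions all pair an azimine that bears methyl groups on its middle nitrogen and one end nitrogen and a group on the other, with a terminal alkyne; of each the card counts the path that bonds the substituted carbon of the alkyne to the methyl-bearing end nitrogen of the dipole; their size: 15 to 19 non-hydrogen atoms in all. Electronic energies throughout, at ωB97M-V/def2-TZVP//B3LYP-D3(BJ)/def2-SVP in the gas phase; barriers are measured from the separated molecules. Half of the card's barriers lie under 13.3 kcal/mol, half over it; the middle eight tenths reach from 10.8 kcal/mol to 17.9 kcal/mol. On its own members, one left out at a time, the card's estimate errs by 2.4 kcal/mol on the mean and stays within two kcal/mol for 48% of them. The card's estimate for this reaction, made without it, comes to 13.3 kcal/mol. This reaction's own calculation finds a barrier of 11.5 kcal/mol. Of the card's barriers eight in ten fill a range, and this one lies inside it. Estimate and calculation lie 1.8 kcal/mol apart, the estimate too high; on the mean the card errs by 2.4 kcal/mol, so this miss is the smaller. At the saddle point, N6-C5: between 2.08 Å and 2.27 Å in eight of ten of the card's reactions, 2.13 Å by the card's estimate, 2.26 Å in the calculation; N2-C7: between 2.05 Å and 2.25 Å in eight of ten of the card's reactions, 2.16 Å by the card's estimate, 2.05 Å in the calculation. The estimate has the two forming bonds equally long to within 0.03 Å; in the calculation N6-C5 is the longer.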